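`[H]/N=C\[C:9]([C:5]#N)(/[CH:6]=[N:2]/[H])[NH2:4]`

I start with the ring of six atoms that the reacting atoms form at the saddle point. I walk it by the changing bonds: H4, N4, C9, C5, C6, N2, and round to H4 again. The starting molecule is `[H]/N=C\[C:9]([C:5]#N)(/[CH:6]=[N:2]/[H])[NH2:4]`. C9 is the central carbon. It carries the amino nitrogen N4, the cyano carbon C5, the imine carbon C6 and a second imine arm that stays as it is. C6 is double-bonded to N2.

What has to happen? I read it off the product, `[H]/N=C\[C:9]([CH:6]([C:5]#N)[NH2:2])=[N:4]/[H]`. The cyano group leaves C9 and lands on the neighbouring carbon. In labels: C9-C5 breaks, and C6-C5 forms. The hydrogen moves too. N4-H4 breaks, and N2-H4 forms. That leaves two bonds to adjust. C9-N4 rises to a double bond. C6-N2 drops to a single bond. I check the count: two bonds form, two bonds break, two change their order. The amine end has become an imine, the imine end an amine, and the cyano group sits one carbon over.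

The whole step reads `[H]/N=C\[C:9]([C:5]#N)(/[CH:6]=[N:2]/[H])[NH2:4]>>[H]/N=C\[C:9]([CH:6]([C:5]#N)[NH2:2])=[N:4]/[H]`.

Now the questions. How high is the saddle point above the reactant minimum? How does that number differ from one level to another, when the saddle point and the minima on both sides stay as optimised at one level? And where does the product end lie against the reactant end?

I need a convention before any energy: barriers are counted from the minimum at the reactant end of the path; unless something else is named they are given in electronic energy, in the gas phase, at B3LYP-D3(BJ)/def2-SVP.

I begin with the geometry's own level, where the climb comes out as a barrier of 50.6 kcal/mol in electronic energy above the minimum at the reactant end of the path at B3LYP-D3(BJ)/def2-SVP in the gas phase. For the two ends of the path I find a 0.5 kcal/mol reaction energy in electronic energy between the minima at the two ends of the path at B3LYP-D3(BJ)/def2-SVP in the gas phase.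

I move on to a single point. It yields a barrier of 50.4 kcal/mol in electronic energy above the minimum at the reactant end of the path at B3LYP/def2-SVP//B3LYP-D3(BJ)/def2-SVP in the gas phase. I note that at B3LYP-D3(BJ)/def2-SVP, in electronic energy, the D3(BJ) dispersion term moves the barrier, counted from the minimum at the reactant end of the path, by 0.2 kcal/mol, which counts as about the same. The ends of the path are separated by a 0.0 kcal/mol reaction energy in electronic energy between the minima at the two ends of the path at B3LYP/def2-SVP//B3LYP-D3(BJ)/def2-SVP in the gas phase.

I go on. The computed value is a barrier of 53.1 kcal/mol in electronic energy above the minimum at the reactant end of the path at M06-2X/def2-TZVP//B3LYP-D3(BJ)/def2-SVP in the gas phase. Against my starting level, going from B3LYP-D3(BJ)/def2-SVP to M06-2X/def2-TZVP//B3LYP-D3(BJ)/def2-SVP, in electronic energy in the gas phase, raises the barrier, counted from the minimum at the reactant end of the path, by 2.5 kcal/mol. Beside it stands a 0.6 kcal/mol reaction energy in electronic energy between the minima at the two ends of the path at M06-2X/def2-TZVP//B3LYP-D3(BJ)/def2-SVP in the gas phase.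

One level is left. Here the calculation gives a barrier of 53.3 kcal/mol in electronic energy above the minimum at the reactant end of the path at ωB97M-V/def2-TZVP//B3LYP-D3(BJ)/def2-SVP in the gas phase. Its ends of the path show a 1.0 kcal/mol reaction energy in electronic energy between the minima at the two ends of the path at ωB97M-V/def2-TZVP//B3LYP-D3(BJ)/def2-SVP in the gas phase. Set against the geometry's own level, going from B3LYP-D3(BJ)/def2-SVP to ωB97M-V/def2-TZVP//B3LYP-D3(BJ)/def2-SVP, in electronic energy in the gas phase, raises the barrier, counted from the minimum at the reactant end of the path, by 2.7 kcal/mol.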